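`CS[C:9](=[S:6])[O:8][C@@H:1](C)[CH3:3]`

Start with the groups you can read off the drawing: C9 is a thiocarbonyl carbon, double-bonded to S6 and carrying a methylthio group and O8, while O8 is bonded to C1, which bears one hydrogen, a methyl group and C3, a methyl carbon with H3 among its three hydrogens. Here is the reaction as drawn: `CS[C:9](=[S:6])[O:8][C@@H:1](C)[CH3:3]>>CS[C:9]([SH:6])=[O:8].C[CH:1]=[CH2:3]`. As drawn, from left to right, this step is a Chugaev elimination. What is on the left? One molecule, `CS[C:9](=[S:6])[O:8][CH:1](C)[CH3:3]`, a xanthate ester with an isopropyl group on oxygen and a methyl group on sulfur. And on the right? You have two molecules: `CS[C:9](=[O:8])[SH:6]`, where C9 bears the carbonyl oxygen O8, the methylthio group and the thiol sulfur S6, and the alkene `[CH2:3]=[CH:1]C`, propene. Which bonds change? H3 passes from C3 to S6: H3-S6 forms and H3-C3 breaks. C1-O8 breaks as well. C3-C1 rises to a double bond, O8-C9 rises to a double bond, and C9-S6 drops to a single bond.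

The energies are electronic, in the gas phase; both levels are run on one set of geometries, from B3LYP-D3(BJ)/def2-SVP; by reaction energy is meant the difference between the separate, relaxed molecules of the two sides. This step's reaction energy reads 12.5 kcal/mol at B3LYP/def2-SVP and 17.7 kcal/mol at B3LYP-D3(BJ)/def2-SVP, a shift of +5.2 kcal/mol. Over 148 counted steps of this class, the median shift is +7.6 kcal/mol and eight of ten fall between +5.4 kcal/mol and +10.0 kcal/mol; not among those counted, this step lies under that span. As to a further step of the class, add 7.6 kcal/mol to the value at B3LYP/def2-SVP, and the result estimates that step's reaction energy at B3LYP-D3(BJ)/def2-SVP, with a margin of 2.4 kcal/mol, as far as that span reaches from the median; such a margin covers the move from one level to the other and says nothing of the error left at the second. For this step the rule yields 12.5 kcal/mol plus 7.6 kcal/mol, that is 20.1 kcal/mol; the value computed at B3LYP-D3(BJ)/def2-SVP is 17.7 kcal/mol, a gap of 2.4 kcal/mol, inside the margin; since the margin is the span's longer side, a step beyond the end nearer the median can still lie inside it.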